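`[CH2:2]=[N+:6]=[N-:7].COC(=O)CN1C(=O)[CH:5]=[CH:3]C1=O`

Before any height is quoted, what has to happen to the atoms? C2-C5 forms and N7-C3 forms, joining the methylene end and the terminal nitrogen of `[CH2:2]=[N+:6]=[N-:7]` to the two ring carbons of `COC(=O)CN1C(=O)[CH:5]=[CH:3]C1=O`. C5-C3 drops to a single bond and C2-N6 drops to a single bond, and the result is `COC(=O)CN1C(=O)[C@@H:5]2[CH2:2][N:6]=[N:7][C@@H:3]2C1=O`. At the transition state the reacting atoms form a ring of five atoms. How high is this saddle point, in which kind of energy, and counted from where?

A number means nothing until its convention is fixed: the level is ωB97M-V/def2-TZVP//B3LYP-D3(BJ)/def2-SVP in the gas phase and the energies are given in electronic energy, unless something else is named; a barrier is counted from the separated molecules. Under that convention the calculation gives a barrier in electronic energy above the separated molecules at ωB97M-V/def2-TZVP//B3LYP-D3(BJ)/def2-SVP in the gas phase that comes to 4.5 kcal/mol.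

Is the bare electronic energy the whole matter? Zero-point energy is the vibrational energy that a molecule keeps even in its lowest quantum state. With it included, the same saddle point has a barrier in electronic energy with zero-point energy above the separated molecules at ωB97M-V/def2-TZVP//B3LYP-D3(BJ)/def2-SVP in the gas phase that comes to 6.6 kcal/mol. What does the thermal correction do next? The computed answer is a barrier in enthalpy above the separated molecules at ωB97M-V/def2-TZVP//B3LYP-D3(BJ)/def2-SVP in the gas phase that comes to 5.6 kcal/mol. And the free energy? Here one finds a barrier in free energy (harmonic, 1 atm) above the separated molecules at ωB97M-V/def2-TZVP//B3LYP-D3(BJ)/def2-SVP in the gas phase that comes to 19.0 kcal/mol. Does the handling of the low modes matter? With that treatment the result is a barrier in free energy (low modes after Grimme, 1 atm) above the separated molecules at ωB97M-V/def2-TZVP//B3LYP-D3(BJ)/def2-SVP in the gas phase that comes to 19.0 kcal/mol. Which standard state was meant? The other choice brings a barrier in free energy (harmonic, 1 M) above the separated molecules at ωB97M-V/def2-TZVP//B3LYP-D3(BJ)/def2-SVP in the gas phase that comes to 17.1 kcal/mol.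

One question is still open: from where is the count taken? The two partners form a complex ahead of the saddle point, and that complex is a starting point of its own. From it the optimised structures yield a barrier in electronic energy above the complex of the two partners at ωB97M-V/def2-TZVP//B3LYP-D3(BJ)/def2-SVP in the gas phase that comes to 11.1 kcal/mol. In free energy from that same zero there is a barrier in free energy (harmonic, 1 atm) above the complex of the two partners at ωB97M-V/def2-TZVP//B3LYP-D3(BJ)/def2-SVP in the gas phase that comes to 13.9 kcal/mol. How far apart do the two zeros lie at the level of the geometries? There, counted from the complex of the two partners the barrier in electronic energy at B3LYP-D3(BJ)/def2-SVP in the gas phase is 9.4 kcal/mol higher than counted from the separated molecules. The depth of the complex is no sharp number here: in a double-zeta basis close partners borrow each other's basis functions, and that lowers both the complex and the transition state by a few kcal/mol against the separated molecules.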